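`CC(C)[C:9]([O:6][CH2:3][CH:5]=[CH2:8])=[S:2]>>CC(C)[C:9](=[O:6])[S:2][CH2:8][CH:5]=[CH2:3]`

`CC(C)(C)[C:9]([O:6][CH2:3][CH:5]=[CH2:8])=[S:2]>>CC(C)(C)[C:9](=[O:6])[S:2][CH2:8][CH:5]=[CH2:3]`

Taken from left to right as drawn, the one reaction is a [3,3] rearrangement of an O-allylic thiono compound to the S-allylic thiolo compound, drawn as one step and so is the other.

The isopropyl member carries an isopropyl group on C9 and the tert-butyl member carries a tert-butyl group on C9: that is the single change between the two structures. On the left-hand side of each reaction stands one molecule. Its C9 bears sulfur S2 by a double bond, and oxygen O6 links C9 to an allyl chain through the chain's C3 end, with C8 as the terminal alkene carbon. On the right-hand side stands one molecule too. Its C9 bears O6 as a carbonyl oxygen, and S2 links C9 to the allyl chain through C8, with C3 as the terminal alkene carbon. The same bonds change in both members. The right-hand side has a new S2-C8 bond, and the O6-C3 bond is lost. C9-O6 rises to a double bond and S2-C9 drops to a single bond. In the chain, C3-C5 rises to a double bond and C5-C8 drops to a single bond. On each side the changed group is bonded to C9, an atom whose bonds change. That places it next to S2 and O6, and further off from C3, C5 and C8.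

A difference of 1.0 kcal/mol or less is too close to call; above that, the lower reaction energy is the more negative or less positive one; structures are not part of the comparison: reactants and products are those optimised at B3LYP-D3(BJ)/def2-SVP for both levels; only the level changes; the reaction energies stay electronic and in the gas phase; one definition serves both members: right-hand side less left-hand side, taken between the reactant and the product, each at its lowest located minimum.

For the reaction energy at B3LYP/def2-SVP the calculation returns -12.8 kcal/mol for the isopropyl member and -11.6 kcal/mol for the tert-butyl member, so that the isopropyl member lies 1.2 kcal/mol lower.

The isopropyl member has a reaction energy of -12.3 kcal/mol at B3LYP-D3(BJ)/def2-SVP, the tert-butyl member one of -12.3 kcal/mol, one and the same value to the tenth: no lower member is named.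

The tert-butyl member's reaction energy less the isopropyl member's equals the energy of an exchange on paper, in which the tert-butyl member's reaction runs forwards and the isopropyl member's backwards.

The step from B3LYP/def2-SVP to B3LYP-D3(BJ)/def2-SVP changes the reaction energy of the isopropyl member by +0.5 kcal/mol and that of the tert-butyl member by -0.7 kcal/mol; with its sign, the difference is +1.2 kcal/mol before and 0.0 kcal/mol after the change, 1.2 kcal/mol apart.

In this class, where 143 pairs of 121 reactions are counted, signs aside, the median is 1.0 kcal/mol for a reaction energy's shift and 1.1 kcal/mol for a difference's change, and 2.0 kcal/mol bounds the change in eight pairs out of ten; a lower member can be named at B3LYP/def2-SVP in 73 pairs: at B3LYP-D3(BJ)/def2-SVP the same member is lower in 40, the other in 3, and the call is too close in 30; that count includes this pair.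

If a further pair from the class is to be judged, the difference at B3LYP/def2-SVP serves as the estimate at B3LYP-D3(BJ)/def2-SVP, to within 2.0 kcal/mol eight times out of ten; the lower member stays the lower in 40 of 73 pairs that can be ranked; for a single reaction energy the median shift, 1.0 kcal/mol, is not above the 1.1 kcal/mol by which a difference changes; agreement between the two settings is counted; the accuracy of either level is a separate matter.

This pair: a change of 1.2 kcal/mol in the difference, within the 2.0 kcal/mol that covers eight pairs in ten; the isopropyl member lies lower at B3LYP/def2-SVP, while at B3LYP-D3(BJ)/def2-SVP no lower member can be named.

How often such an estimate holds was counted on some computed cases of the class; for further cases it may hold less often.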